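`[CH2:5]=[S+:4][O-:6].C/[CH:9]=[CH:3]\CO`

What does replacing the hydroxymethyl group on C3 by a 3-cyanophenyl group do to the barrier and to the transition state of this cycloaddition?

The hydroxymethyl member runs as `[CH2:5]=[S+:4][O-:6].C/[CH:9]=[CH:3]\CO>>C[C@H:9]1[O:6][S:4][CH2:5][C@H:3]1CO`. The dipole `[CH2:5]=[S+:4][O-:6]` has a methylene end, C5, double-bonded to a positively charged sulfur, S4, which also carries O6 with its negative charge. The alkene joins C3 to C9 by a double bond: C9 bears a methyl group, and C3 bears the group that varies. Two bonds form, C5-C3 and O6-C9, and a ring of five atoms closes, made up of C3, C5, S4, O6 and C9. In the second member the alkene is `C/[CH:9]=[CH:3]\c1cccc(C#N)c1`, and the dipole and the methyl group on C9 stay as they were. The varied group therefore sits directly on a reacting atom, one of the two alkene carbons that receive a new bond.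

Three things are open. Does the barrier move, and by how much? Does the bond at the changed atom respond, and what of the bond at the other alkene carbon? How evenly do the two bonds form?

Here the level is ωB97M-V/def2-TZVP//B3LYP-D3(BJ)/def2-SVP in the gas phase, energies are told in electronic energy and a barrier is measured from the separated molecules, save where something else is named. In the calculation, going from the hydroxymethyl member to the 3-cyanophenyl member raises the barrier in electronic energy above the separated molecules at ωB97M-V/def2-TZVP//B3LYP-D3(BJ)/def2-SVP in the gas phase by 2.2 kcal/mol, from 18.1 kcal/mol to 20.3 kcal/mol.

Now the transition states, both exo, taken one bond at a time. The group stands on C3. The bond to ask about next is C5-C3. In the optimised structures, C5-C3 at the transition state of the hydroxymethyl member, 2.19 Å, is shorter than that bond at the transition state of the 3-cyanophenyl member, 2.23 Å. Then comes the bond at the methyl-bearing carbon, where O6-C9 at the transition state of the 3-cyanophenyl member, 2.14 Å, is shorter than that bond at the transition state of the hydroxymethyl member, 2.28 Å.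

How far have the bonds come? The bond orders are of Wiberg's kind, in the IAO basis, at B3LYP-D3(BJ)/def2-SVP. On that scale, the mean share of their change in bond order that the two forming bonds have made at the transition state of the hydroxymethyl member, 34%, and that at the transition state of the 3-cyanophenyl member, 36%, are about the same. Bond by bond, at the transition state of the 3-cyanophenyl member, C5-C3 and O6-C9 are about equally far along. For the evenness of the change, the synchronicity at the transition state of the hydroxymethyl member, 0.85, is smaller than that at the transition state of the 3-cyanophenyl member, 0.96. As for the position of the saddle point on the path, the transition state is early in both members.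

Both members end in the ring, and the reaction energy in electronic energy between the separate, relaxed molecules of the two sides at ωB97M-V/def2-TZVP//B3LYP-D3(BJ)/def2-SVP in the gas phase for the 3-cyanophenyl member, -38.2 kcal/mol, is higher than that for the hydroxymethyl member, -39.5 kcal/mol. A second pair of barriers belongs beside the first: the barrier in electronic energy above the separated molecules at B3LYP-D3(BJ)/def2-SVP in the gas phase for the hydroxymethyl member, 8.5 kcal/mol, and that for the 3-cyanophenyl member, 9.1 kcal/mol, are about the same.

Does the O6-C9 distance at the transition state go along with the barrier here?

In this pair the lower barrier in electronic energy above the separated molecules at ωB97M-V/def2-TZVP//B3LYP-D3(BJ)/def2-SVP in the gas phase goes with the longer O6-C9 distance at the transition state.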